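For the step `CC(C)(C)[C:2](=[O:9])[Si:8](C)(C)C>>CC(C)(C)[C:2][O:9][Si:8](C)(C)C`, which bonds change between which atoms, how far apart do its barriers lie in two calculations on one set of geometries, and what is to be allowed for on a next step of the same class?

The bond to be made is Si8-O9, and the bond to be broken is Si8-C2. The step drawn here, read from left to right, is a 1,2-shift of silicon from carbon to oxygen in an acylsilane.

One molecule stands on each side of the arrow, and the two are built from the same atoms. In the reactant, C2 is a carbonyl carbon with three neighbours: O9 through a double bond, Si8 through a single bond, and the quaternary carbon of a tert-butyl group through a single bond. O9 has no other neighbour. Si8 bears three methyl groups as well as C2, so a trimethylsilyl group stands directly on the carbonyl carbon. Neither structure holds a ring or a formal charge. The tert-butyl group stays on C2 and the three methyl groups stay on Si8, and none of their bonds is among those that change. Three atoms carry the change: C2, O9 and Si8. Si8-C2 breaks, Si8-O9 forms, and C2-O9 drops to a single bond. Si8 has four single bonds on each side of the arrow, with O9 in the place of C2. In the product, O9 bears two single bonds, to C2 and Si8, and C2 bears two neighbours, O9 and the tert-butyl group, with no hydrogen: the product is a carbene.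

Counted from the reactant at its lowest located minimum: electronic energies, gas phase, geometries from B3LYP-D3(BJ)/def2-SVP throughout. The barrier of this step: 36.6 kcal/mol at B3LYP-D3(BJ)/def2-SVP; 32.9 kcal/mol at B3LYP-D3(BJ)/def2-TZVP; the move, -3.7 kcal/mol. That move has a median of -3.6 kcal/mol in its class (41 steps computed alike) and runs from -3.9 kcal/mol to -3.2 kcal/mol in eight of ten: this step lies inside that span. In eight of ten or more of these steps the class's median, added to the barrier at B3LYP-D3(BJ)/def2-SVP, gave the barrier at B3LYP-D3(BJ)/def2-TZVP to within 0.4 kcal/mol: on a next step of the class computed alike allow for that much. For this step too the sum came within the allowance: 33.0 kcal/mol, 0.1 kcal/mol from its barrier at B3LYP-D3(BJ)/def2-TZVP; taken as it is, the barrier at B3LYP-D3(BJ)/def2-SVP misses that at B3LYP-D3(BJ)/def2-TZVP by 3.7 kcal/mol; this step is one of the 41 steps counted.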